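Question: in `C[CH:1](C[C:5](C#N)=[O:9])[CH2:8][OH:7]>>C[CH:1]1C[C:5]1(C#N)[OH:9].[O:7]=[CH2:8]`, which has come furthest at the transition state among the bonds that form or break, the bond between the methine carbon and the hydroxymethyl carbon or one of the other three?

Answer: the reactant `C[CH:1](C[C:5](C#N)=[O:9])[CH2:8][OH:7]` is a chain with an acyl cyanide at one end and a hydroxymethyl group on the methyl-bearing carbon; the products are the cyclopropanol `C[CH:1]1C[C:5]1(C#N)[OH:9]` and formaldehyde `[O:7]=[CH2:8]`. C1-C5 and O9-H7 form; C1-C8 and O7-H7 break. In the calculation the product end of the path is one complex in which the product molecules lie side by side.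

Bond by bond, the Wiberg order (IAO basis, at B3LYP-D3(BJ)/def2-SVP) at the reactant end of the path, then at the transition state, then at the product end: C1-C5 0.01, 0.42, 0.89; O9-H7 0.07, 0.42, 0.78; C1-C8 0.98, 0.36, 0.00; O7-H7 0.81, 0.44, 0.08; C8-O7 1.00, 1.44, 1.95; C5-O9 1.84, 1.32, 1.00.

C1-C8 joins the methine carbon to the hydroxymethyl carbon, and C1-C5 closes the three-membered ring at the carbonyl carbon: of the bonds that form or break, C1-C8, which breaks, has come furthest at the transition state, 63% of its change in bond order, and C1-C5, which forms, least, 47%.

A synchronicity of 1 would mean that the bonds that form or break (C1-C5, O9-H7, C1-C8 and O7-H7) have all gone through the same share of their change in bond order at the transition state; it is 0.93, and the bonds that only change their order are not counted in it.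

Atom by atom, the IAO charge, at B3LYP-D3(BJ)/def2-SVP, in e at the reactant end of the path, the transition state, the product end: C1 -0.10, -0.13, -0.12; C8 -0.02, 0.06, 0.16; O7 -0.55, -0.43, -0.35; H7 0.33, 0.33, 0.34; O9 -0.34, -0.46, -0.52; C5 0.37, 0.27, 0.18.

O9 is the carbonyl oxygen of the acyl cyanide, next to the carbon that bears the cyano group, and it is the hydroxyl oxygen of the cyclopropanol; among the named atoms O9 has become more negative by 0.12 e on the way to the transition state, more than any other.

O7 is the hydroxyl oxygen of the reactant and the oxygen of formaldehyde, and the largest shift toward positive charge among the named atoms on the way to the transition state is O7's: 0.12 e.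

The Wiberg orders of an atom's own changing bonds, summed at the reactant end of the path, then at the transition state, then at the product end: O9 (O9-H7 and C5-O9): 1.91, 1.74, 1.78, with a value at the transition state that is neither its lowest nor its highest by as much as 0.10; O7 (O7-H7 and C8-O7): 1.81, 1.88, 2.03, with a value at the transition state that is neither its lowest nor its highest by as much as 0.10.

For this exchange of H7 between the two oxygen atoms and of C1 between two carbon atoms the calculation finds a 63.4 kcal/mol barrier in electronic energy above the minimum at the reactant end of the path at ωB97M-V/def2-TZVP//B3LYP-D3(BJ)/def2-SVP in the gas phase.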